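I start with the drawing: `COC[C:3]#[N+:9][CH-:5][C:4]1=[C:7]([CH3:6])CCCC1>>COC/[CH:3]=[N:9]/[CH:5]=[C:4]1/CCCC[C:7]1=[CH2:6]`. C3 is the nitrile carbon and carries a methoxymethyl group. N9 sits next to it with the formal positive charge. C5 comes next, with one hydrogen and the formal negative charge. C5 is bonded to C4, a carbon of a six-membered ring. C4 is double-bonded to C7. C7 carries the methyl carbon C6, and C6 holds H6.

Now I compare the two sides. The H6-C6 bond breaks. The H6-C3 bond forms. C6-C7 rises to a double bond, C4-C5 rises to a double bond, C7-C4 drops to a single bond, and C3-N9 drops from a triple to a double bond. The step drawn here, read from left to right, is a [1,6] shift of hydrogen from a methyl group, cis to the dipole on the far carbon of the vinyl group, to the nitrile carbon of a C-vinyl nitrile ylide, giving a 2-azatriene.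

How high is the saddle point of this transfer? How far does that number differ from level to level? And where does the product lie relative to the reactant?

I take the saddle point and the minima on both sides as optimised at B3LYP-D3(BJ)/def2-SVP. Every other level is a single point on those geometries. The setting, unless another is named: electronic energy, B3LYP-D3(BJ)/def2-SVP, the gas phase, with a barrier measured from the reactant at its lowest located minimum.

I begin with the shifts. I hold the basis set and take the nearest name.
From B3LYP-D3(BJ)/def2-SVP to B3LYP/def2-SVP//B3LYP-D3(BJ)/def2-SVP the barrier, counted from the reactant at its lowest located minimum, rises by 1.9 kcal/mol; both barriers are in electronic energy in the gas phase. Now I change the basis set alone. From B3LYP-D3(BJ)/def2-SVP to B3LYP-D3(BJ)/def2-TZVP//B3LYP-D3(BJ)/def2-SVP the barrier, counted from the reactant at its lowest located minimum, rises by 1.7 kcal/mol; both barriers are in electronic energy in the gas phase. Next I move to another name and another basis set. From B3LYP-D3(BJ)/def2-SVP to M06-2X/6-31G(d)//B3LYP-D3(BJ)/def2-SVP the barrier, counted from the reactant at its lowest located minimum, rises by 2.6 kcal/mol; both barriers are in electronic energy in the gas phase. Two names remain, and I take the one with the triple-zeta basis set now. From B3LYP-D3(BJ)/def2-SVP to ωB97M-V/def2-TZVP//B3LYP-D3(BJ)/def2-SVP the barrier, counted from the reactant at its lowest located minimum, rises by 3.2 kcal/mol; both barriers are in electronic energy in the gas phase. I finish the shifts with the remaining name. From B3LYP-D3(BJ)/def2-SVP to ωB97X-D/def2-SVP//B3LYP-D3(BJ)/def2-SVP the barrier, counted from the reactant at its lowest located minimum, moves by 0.5 kcal/mol: the two values count as about the same; both barriers are in electronic energy in the gas phase.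

Now I write down the barriers themselves, in the same order of levels. One set of structures, the saddle point and the minima on both sides as optimised at B3LYP-D3(BJ)/def2-SVP, gives a barrier in electronic energy above the reactant at its lowest located minimum in the gas phase of 13.7 kcal/mol at B3LYP-D3(BJ)/def2-SVP, 15.6 kcal/mol at B3LYP/def2-SVP, 15.4 kcal/mol at B3LYP-D3(BJ)/def2-TZVP, 16.3 kcal/mol at M06-2X/6-31G(d), 16.9 kcal/mol at ωB97M-V/def2-TZVP and 14.2 kcal/mol at ωB97X-D/def2-SVP.

Now I turn to the other end of the step. I begin with a reaction energy of -17.4 kcal/mol in electronic energy between the reactant and the product, each at its lowest located minimum at B3LYP-D3(BJ)/def2-SVP in the gas phase. Beside it I set a reaction energy of -17.6 kcal/mol in electronic energy between the reactant and the product, each at its lowest located minimum at B3LYP/def2-SVP//B3LYP-D3(BJ)/def2-SVP in the gas phase. Then comes a reaction energy of -18.7 kcal/mol in electronic energy between the reactant and the product, each at its lowest located minimum at B3LYP-D3(BJ)/def2-TZVP//B3LYP-D3(BJ)/def2-SVP in the gas phase. I write down a reaction energy of -20.6 kcal/mol in electronic energy between the reactant and the product, each at its lowest located minimum at M06-2X/6-31G(d)//B3LYP-D3(BJ)/def2-SVP in the gas phase. I add a reaction energy of -22.5 kcal/mol in electronic energy between the reactant and the product, each at its lowest located minimum at ωB97M-V/def2-TZVP//B3LYP-D3(BJ)/def2-SVP in the gas phase. I close with a reaction energy of -19.4 kcal/mol in electronic energy between the reactant and the product, each at its lowest located minimum at ωB97X-D/def2-SVP//B3LYP-D3(BJ)/def2-SVP in the gas phase.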